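`C/[N+:4]([CH2-:3])=[CH:2]/[C:8](C)=O.C[C:6]#[C:1]CO`

C2-C1 and C3-C6 have to be made in `C/[N+:4]([CH2-:3])=[CH:2]/[C:8](C)=O.C[C:6]#[C:1]CO>>C[N:4]1[CH2:3][C:6](C)=[C:1](CO)[C@H:2]1[C:8](C)=O`, the double bond C2-N4 has to become single, and the triple bond C1-C6 has to lose one of its three bonds. The step drawn here, read from left to right, is a 1,3-dipolar cycloaddition of an azomethine ylide to an alkyne.

What is the first molecule? `C/[N+:4]([CH2-:3])=[CH:2]/[C:8](C)=O` has a positive formal charge on N4 and a negative formal charge on C3, a methylene end. N4 bears a methyl group, is singly bonded to C3 and is double-bonded to C2. C2 bears one hydrogen and an acetyl group, whose carbonyl carbon is C8.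

And the second molecule? `C[C:6]#[C:1]CO` is the alkyne, with C6 and C1 as its triple-bonded carbons.

Which ends pair up? The methylene end C3 joins C6, the alkyne carbon with the methyl group, and C2 joins C1, the alkyne carbon with the hydroxymethyl group.

What is new in the product? In `C[N:4]1[CH2:3][C:6](C)=[C:1](CO)[C@H:2]1[C:8](C)=O` a five-membered ring is closed through N4, C3, C6, C1 and C2. Its one double bond lies between C1 and C6, N4 is neutral, and C2 is a stereocentre as drawn.

The class here is one where two molecules meet at the saddle point; the barriers stand above the separated molecules, and B3LYP-D3(BJ)/def2-SVP, gas phase, supplied energies, geometries and harmonic frequencies. The energy that vibrations keep at absolute zero, the zero-point energy, differs between starting point and saddle point: that difference is added to the electronic barrier. +1.2 kcal/mol: that is the correction of this step, whose barrier is 3.5 kcal/mol in electronic energy and 4.7 kcal/mol with zero-point energy. Four in five corrections among 209 counted steps of this class fall between +0.7 kcal/mol and +1.6 kcal/mol; the median is +1.2 kcal/mol; the step told here lies inside that range. With 1.2 kcal/mol added, the electronic barrier met the barrier with zero-point energy within 0.5 kcal/mol in at least four of five counted steps; the same serves for a further step of the class. Here: 3.5 kcal/mol plus 1.2 kcal/mol makes 4.7 kcal/mol, against 4.7 kcal/mol computed: 0.0 kcal/mol apart, inside the margin.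

How often such an estimate holds was counted on some computed cases of the class; for further cases it may hold less often.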